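A: The drawn structures come first: `c1(ncnc2N(N[C@H](c3cc(C(C)(O)C)n(n3)C)c21)[C@@H]1CN(C([CH:7]=[CH2:4])=O)CCC1)N.C1C(CCCC1)[C:9]#[N+:1][O-:2]>>C1(CCCCC1)[C:9]1[CH2:4][C@H:7]([O:2][N:1]=1)C(N1C[C@@H](N2N[C@H](c3cc(n(n3)C)C(O)(C)C)c3c2ncnc3N)CCC1)=O`. On the left the substrate carries an alkene made of C7 and C4. C7 bears the amide carbonyl and C4 is the terminal carbon. In the cyclohexyl nitrile oxide, C9 bears the cyclohexyl ring and is bonded to N1, and N1 is bonded to O2. On the right C4-C9 and C7-O2 are new bonds, and a ring holds C7, C4, C9, N1 and O2. C4-C7 becomes a single bond, and the C9-N1 triple bond becomes a double bond.

B: What kind of step is this?

A: The reaction is a cycloaddition of a nitrile oxide to a terminal alkene.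

B: What would somebody expect who has only the structures?

A: The forecaster was shown the drawings, the bonds that change, the method and the questions, but no number. The forecaster reasoned that the terminal carbon C4 would be accessible and that C9 would overlap well with it. The forecaster expected O2 to stay further out, with lone-pair repulsion against the amide carbonyl adding to this. It concluded that C4-C9 should be the shorter of the two new bonds at the saddle point.

B: And the barrier?

A: The forecaster judged the alkene to be only mildly activated by the amide. It thought that bending the linear nitrile oxide would be the main cost. It reasoned that the amino, hydroxyl and ring nitrogen-hydrogen groups of the substrate could bind O2. It expected some of that binding to be lost at the transition state, which would raise the barrier.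

B: How high does the calculation put it?

A: Behind geometries and energies stands a neural network potential named OrbMol v2. The potential stands in for ωB97M-V with def2-TZVPD. Geometries and energies both include a correction from a small network trained on similar steps at the potential's target DFT level. Gas-phase electronic energy is meant, counted from the two partners' complex. The step has a 20.0 kcal/mol barrier. The blind guess of 17.0 kcal/mol for the barrier lies 3.0 kcal/mol under the calculated value. One arrangement and conformer of the partners was followed, and a lower one may exist.

B: And the energy of the product?

A: The two sides differ by a -37.6 kcal/mol reaction energy between the path's two minima.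

B: What do the bonds look like at the transition state?

A: The charges and the Wiberg bond orders come from GFN2-xTB. For the two new bonds the transition state shows a C4-C9 bond order of 0.28 in the transition state and a C7-O2 bond order of 0.17.

B: And the bonds inside the two reactants?

A: The same structure has a C4-C7 bond order of 1.66 in the transition state, a C9-N1 bond order of 2.11 and an N1-O2 bond order of 1.34.

B: How long is the carbon-carbon bond?

A: The product has C4-C9 measuring 1.51 Å at the path's product end, and the saddle point has C4-C9 at 2.14 Å at the saddle. The guess of 2.21 Å for C4-C9 is 0.07 Å longer than the calculated value.

B: And the carbon-oxygen bond?

A: The product has C7-O2 measuring 1.45 Å at the end of the path, and the saddle point has C7-O2 measuring 2.31 Å in the transition structure. The forecast of 2.40 Å for C7-O2 is 0.09 Å longer than the calculated value. Not drawn is a hydrogen bond at the start, from a hydrogen on nitrogen of the substrate to O2.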